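The bonds to be made and broken can be read from `CN1[CH2:8][CH:9]=[C:1](c2cccc(Cl)c2)[CH2:5]1>>Cn1[cH:8][cH:9][c:1](-c2cccc(Cl)c2)[cH:5]1.[H][H]`: H8-H5 forms, while H8-C8 and C5-H5 break. The step drawn here, read from left to right, is a loss of dihydrogen from a five-membered ring (a 1,4-elimination across the ring).

The reactant `CN1[CH2:8][CH:9]=[C:1](c2cccc(Cl)c2)[CH2:5]1` is a five-membered ring of one nitrogen and four carbons, with a methyl group on the nitrogen. Going round the ring from the nitrogen, the carbons are C8, C9, C1 and C5, and C5 closes back onto the nitrogen. C8 and C5 are therefore the two ring carbons bonded to the nitrogen. Each is a methylene carbon, and each gives up one of its two hydrogens in this step: H8 leaves C8 and H5 leaves C5, while the other hydrogen on each of these carbons stays in place. C9 and C1 are joined by the one double bond of the ring. C9 bears a single hydrogen. C1 bears none; its substituent is a phenyl ring with a chlorine meta to the point of attachment. The methyl group and the chlorophenyl group keep all their bonds as drawn.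

Three bonds of the ring change their order as drawn: C8-C9 rises to a double bond, C1-C5 rises to a double bond, and C9-C1 drops to a single bond. The products are `Cn1[cH:8][cH:9][c:1](-c2cccc(Cl)c2)[cH:5]1`, a pyrrole in which C8 and C5 now each bear a single hydrogen, and dihydrogen, `[H][H]`.

Barriers from the reactant at its lowest located minimum, in electronic energy, in the gas phase, on geometries optimised at B3LYP-D3(BJ)/def2-SVP. From B3LYP-D3(BJ)/def2-SVP to ωB97M-V/def2-TZVP this step's barrier goes from 45.7 kcal/mol to 47.9 kcal/mol: by +2.2 kcal/mol. The 149 steps of its class computed alike show +2.8 kcal/mol in the median for that change, eight of ten between +2.2 kcal/mol and +3.6 kcal/mol: this step lies at the lower edge of that span. A next step of this class computed alike: its barrier at B3LYP-D3(BJ)/def2-SVP plus the class's median, give or take 0.8 kcal/mol, is what to expect at ωB97M-V/def2-TZVP: it held in eight of ten or more of these steps. On this step itself 45.7 kcal/mol with the median added gives 48.5 kcal/mol, 0.6 kcal/mol from the 47.9 kcal/mol at ωB97M-V/def2-TZVP: within that allowance.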